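The bonds to make and break can be read straight off the drawn step, `CCC[C:8]1=[C:9](OC)[CH2:5][C:2](=O)[O:6][CH2:4]1>>CCC[C:8]([C:9](OC)=[CH2:5])=[CH2:4].O=[C:2]=[O:6]`: C5-C2 breaks and C4-O6 breaks. Both sit in the ring of the reactant, which has six atoms: C8, C9, C5, C2, O6 and C4. In the same step C5-C9 rises to a double bond, C8-C4 rises to a double bond and O6-C2 rises to a double bond, and C9-C8 drops to a single bond. C2 and O6 leave with the carbonyl oxygen as carbon dioxide. The four remaining ring carbons, C4, C8, C9 and C5, make up the diene, with the propyl chain still on C8 and the methoxy group still on C9. The step drawn here, read from left to right, is a retro-hetero-Diels-Alder loss of carbon dioxide from a 3,6-dihydro-2-pyranone to a diene.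

Anyone planning to use this step wants two numbers. How high is the barrier, and where do the products lie against the reactant? And how far does each number differ from one level to the next?

The saddle point and the minima on both sides were optimised at B3LYP-D3(BJ)/def2-SVP, and every other level named here is a single point on those geometries. Throughout, barriers are counted from the reactant at its lowest located minimum; unless something else is named they are given in electronic energy, in the gas phase, at B3LYP-D3(BJ)/def2-SVP. On that footing the calculation arrives at a 29.4 kcal/mol barrier in electronic energy above the reactant at its lowest located minimum at B3LYP-D3(BJ)/def2-SVP in the gas phase. The balance of the step is a reaction energy in electronic energy between the separate, relaxed molecules of the two sides at B3LYP-D3(BJ)/def2-SVP in the gas phase that comes to 0.6 kcal/mol.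

Now the same structures go through other levels, one name at a time. The next in line gives a 31.7 kcal/mol barrier in electronic energy above the reactant at its lowest located minimum at PBE0-D3(BJ)/def2-TZVP//B3LYP-D3(BJ)/def2-SVP in the gas phase. Set against B3LYP-D3(BJ)/def2-SVP, PBE0-D3(BJ)/def2-TZVP//B3LYP-D3(BJ)/def2-SVP raises the barrier, counted from the reactant at its lowest located minimum, by 2.2 kcal/mol, both in electronic energy in the gas phase. For the balance of the step, that single point has a reaction energy in electronic energy between the separate, relaxed molecules of the two sides at PBE0-D3(BJ)/def2-TZVP//B3LYP-D3(BJ)/def2-SVP in the gas phase that comes to 2.4 kcal/mol.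

Then comes one functional on two basis sets, ωB97X-D/def2-SVP and ωB97X-D/def2-TZVP. With the split-valence basis the calculation reaches a 36.2 kcal/mol barrier in electronic energy above the reactant at its lowest located minimum at ωB97X-D/def2-SVP//B3LYP-D3(BJ)/def2-SVP in the gas phase. Set against B3LYP-D3(BJ)/def2-SVP, ωB97X-D/def2-SVP//B3LYP-D3(BJ)/def2-SVP raises the barrier, counted from the reactant at its lowest located minimum, by 6.8 kcal/mol, both in electronic energy in the gas phase. The products on this basis stand at a reaction energy in electronic energy between the separate, relaxed molecules of the two sides at ωB97X-D/def2-SVP//B3LYP-D3(BJ)/def2-SVP in the gas phase that comes to 4.2 kcal/mol. With the triple-zeta basis the saddle point stands at a 33.3 kcal/mol barrier in electronic energy above the reactant at its lowest located minimum at ωB97X-D/def2-TZVP//B3LYP-D3(BJ)/def2-SVP in the gas phase. Set against B3LYP-D3(BJ)/def2-SVP, ωB97X-D/def2-TZVP//B3LYP-D3(BJ)/def2-SVP raises the barrier, counted from the reactant at its lowest located minimum, by 3.9 kcal/mol, both in electronic energy in the gas phase. The balance of the step now reads as a reaction energy in electronic energy between the separate, relaxed molecules of the two sides at ωB97X-D/def2-TZVP//B3LYP-D3(BJ)/def2-SVP in the gas phase that comes to -2.1 kcal/mol.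

One name remains, and what does it make of the barrier and the balance? Its single point puts the saddle point at a 33.6 kcal/mol barrier in electronic energy above the reactant at its lowest located minimum at ωB97M-V/def2-TZVP//B3LYP-D3(BJ)/def2-SVP in the gas phase. Set against B3LYP-D3(BJ)/def2-SVP, ωB97M-V/def2-TZVP//B3LYP-D3(BJ)/def2-SVP raises the barrier, counted from the reactant at its lowest located minimum, by 4.2 kcal/mol, both in electronic energy in the gas phase. For the carbon dioxide and the diene against the reactant, the calculation closes with a reaction energy in electronic energy between the separate, relaxed molecules of the two sides at ωB97M-V/def2-TZVP//B3LYP-D3(BJ)/def2-SVP in the gas phase that comes to -0.8 kcal/mol.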